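Read as drawn, the alkene `O=C(C(F)(F)F)[C:3]1=[CH:1]CCC1` is a five-membered carbocycle with one ring double bond, C3-C1. C3 carries the trifluoroacetyl group and has no hydrogen, and the carbonyl carbon of that group is attached directly to it. C1 carries one hydrogen. Three ring methylene groups link C1 back to C3. The second molecule, `[N-:5]=[N+:9]=[O:2]`, is a three-atom chain with N9 in the centre, N5 at one end and O2 at the other. Each end of the chain can meet each end of the double bond, and two pairings can be drawn.

One pairing, the trifluoroacetyl-bearing carbon at oxygen path, is `[N-:5]=[N+:9]=[O:2].O=C(C(F)(F)F)[C:3]1=[CH:1]CCC1>>O=C(C(F)(F)F)[C@@:3]12CCC[C@@H:1]1[N:5]=[N:9][O:2]2`. Here O2-C3 forms and N5-C1 forms. The other pairing, the trifluoroacetyl-bearing carbon at nitrogen path, is `[N-:5]=[N+:9]=[O:2].O=C(C(F)(F)F)[C:3]1=[CH:1]CCC1>>O=C(C(F)(F)F)[C@@:3]12CCC[C@@H:1]1[O:2][N:9]=[N:5]2`. Here O2-C1 forms and N5-C3 forms. On both paths C3-C1 drops to a single bond and O2-N9 drops to a single bond. Each product has a new five-membered ring of C3, C1, N5, N9 and O2, fused to the carbocycle. C3 keeps the trifluoroacetyl group in both products. It bears oxygen in one product and nitrogen in the other.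

The forecaster reasoned that the trifluoromethyl group would pull density out of the carbonyl and drain the double bond. It reasoned that C1 would be the electrophilic terminus of the alkene. The forecaster thought that N5 would be the nucleophilic end of the chain and O2 the poorer donor, which is probably mistaken, as in nitrous oxide the oxygen is usually the nucleophilic end. From its premise, it expected that N5 would seek C1 and that O2 would close onto C3. It also thought that the small oxygen should sit next to the acyl-bearing C3 with less trouble than the nitrogen end, which it mistook for the longer end, though each end is a single unsubstituted atom. On these premises, the forecaster judged that the rival pairing would be a mismatch in both charge and size. The forecaster expected that the trifluoroacetyl-bearing carbon at oxygen path would have the lower barrier, and it judged that the gap would be clear.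

Energies are given in electronic energy at ωB97M-V/def2-TZVP//B3LYP-D3(BJ)/def2-SVP in the gas phase and a barrier is counted from the separated molecules, unless something else is named. On the order of the two barriers, the blind forecast that the trifluoroacetyl-bearing carbon at oxygen path would have the lower barrier does not hold: the barrier in electronic energy above the separated molecules at ωB97M-V/def2-TZVP//B3LYP-D3(BJ)/def2-SVP in the gas phase on the trifluoroacetyl-bearing carbon at nitrogen path, 27.7 kcal/mol, is lower than that on the trifluoroacetyl-bearing carbon at oxygen path, 29.1 kcal/mol. The blind forecast of 3.0 kcal/mol for the gap by which the trifluoroacetyl-bearing carbon at oxygen path would lie below the other, both barriers taken in electronic energy above the separated molecules at ωB97M-V/def2-TZVP//B3LYP-D3(BJ)/def2-SVP in the gas phase, came out 4.4 kcal/mol too large.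

For the pair as a whole, the barrier in electronic energy above the separated molecules at ωB97M-V/def2-TZVP//B3LYP-D3(BJ)/def2-SVP in the gas phase of the trifluoroacetyl-bearing carbon at nitrogen path lies 1.4 kcal/mol below that of the trifluoroacetyl-bearing carbon at oxygen path. With that gap in hand, the trifluoroacetyl-bearing carbon at nitrogen path is favoured over the trifluoroacetyl-bearing carbon at oxygen path, of the paths computed.

The next question is how the two saddle points are built. The reacting atoms form a ring of five atoms at each transition state, and in each the carbonyl of the trifluoroacetyl group is s-cis to the reacting C3-C1 double bond. Charges are IAO charges and bond orders are Wiberg bond orders in the IAO basis, at B3LYP-D3(BJ)/def2-SVP. The optimised structure of the one pairing has 2.18 Å for O2-C3 and 1.89 Å for N5-C1 at the transition state of the trifluoroacetyl-bearing carbon at oxygen path. Within this structure, N5-C1 is further along than O2-C3 at the transition state of the trifluoroacetyl-bearing carbon at oxygen path. Placed along its path, the transition state of the trifluoroacetyl-bearing carbon at oxygen path is early.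

The computed saddle point of the rival pairing has 1.97 Å for O2-C1 and 2.09 Å for N5-C3 at the transition state of the trifluoroacetyl-bearing carbon at nitrogen path. For its two forming bonds, at the transition state of the trifluoroacetyl-bearing carbon at nitrogen path, O2-C1 and N5-C3 are about equally far along. As for its place on the path, the transition state of the trifluoroacetyl-bearing carbon at nitrogen path is central. At the ends of the chain, the two paths are about the same in the charge on O2 and the charge on N5, all at the transition state.

The two products can now be set side by side. The reaction energy in electronic energy between the separate, relaxed molecules of the two sides at ωB97M-V/def2-TZVP//B3LYP-D3(BJ)/def2-SVP in the gas phase on the trifluoroacetyl-bearing carbon at oxygen path, -10.7 kcal/mol, is lower than that on the trifluoroacetyl-bearing carbon at nitrogen path, -9.2 kcal/mol. A final look goes back to the barriers, where the barrier in electronic energy above the separated molecules at B3LYP-D3(BJ)/def2-SVP in the gas phase on the trifluoroacetyl-bearing carbon at oxygen path, 23.0 kcal/mol, and that on the trifluoroacetyl-bearing carbon at nitrogen path, 22.8 kcal/mol, are about the same.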